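How high is the barrier of the step below, and how long are the forming bonds at its transition state?

The drawn reaction is `C[C@@](CCC(O)=O)(NC(=O)c1ccc(-[c:7]2[n:8][n:3][c:1]([n:6][n:9]2)C)cc1)C(O)=O.C1C[C@@H]2C[C@H]1[CH:10]=[CH:2]2>>C([C@](C(=O)O)(C)NC(c1ccc([C@@:7]23[N:9]=[N:6][C@@:1]([N:3]=[N:8]2)([C@H:10]2[C@@H:2]3[C@H]3C[C@@H]2CC3)C)cc1)=O)CC(O)=O`. The left side holds the substrate and the norbornene. The substrate carries a six-membered ring made of C1, N3, N8, C7, N9 and N6. C1 bears a methyl group. C7 bears a benzene ring, and at the para position of that ring sits an amide whose side chain holds two carboxylic acid groups. The norbornene has its double bond between C2 and C10. On the right, C7-C2 and C1-C10 are new bonds. In the product, C1 and C7 are linked by three bridges: N3 and N8, N6 and N9, C10 and C2. C2-C10 drops to a single bond. N8-C7, C7-N9, C1-N3 and C1-N6 each drop to a single bond. N3-N8 becomes double, and N9-N6 does the same.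

Read left to right, the step is a cycloaddition of an alkene to a tetrazine, as far as the bicycle that still holds nitrogen.

The forecaster had the structures, the changing bonds, the method and the questions, and no number. The forecaster reasoned that the high-lying orbital of the alkene would donate into the very low-lying empty orbital of the tetrazine ring. The forecaster expected the norbornene double bond to need little distortion. It reasoned that the four ring nitrogens would make the ring strongly electrophilic. The forecaster thought the aryl group on C7 would help a little, and it thought the methyl group on C1 would slightly raise the acceptor orbital. The forecaster concluded that the barrier would be low.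

The forecaster pictured both forming bonds as long at the transition state. It expected C10 to reach C1 easily past the small methyl group. The forecaster thought the aryl ring on C7 would lose its conjugation with the tetrazine ring only gradually as C7 pyramidalised, and that C7 would meet more contact with the norbornene framework. The forecaster expected C1-C10 to be the shorter of the forming bonds at the saddle point.

Now for the calculation. Behind geometries and energies stands the neural network potential OrbMol v2. The potential approximates ωB97M-V/def2-TZVPD. A small network taught on like steps at the potential's target DFT level corrected both geometries and energies. The scale is gas-phase electronic energy, from the isolated molecules.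

The drawn step carries an energy change of -29.0 kcal/mol between the separated, relaxed molecules of both sides. For the reactants, the step presents a barrier of 8.2 kcal/mol. The blind forecast of 9.0 kcal/mol for the barrier lay 0.8 kcal/mol too high. The barrier rests on a single initial conformer.

Next come the bonds themselves. The charges and the Wiberg bond orders stem from GFN2-xTB. The bonds being made show a C7-C2 bond order of 0.27 at the saddle and a C1-C10 bond order of 0.30. The alkene bond of the norbornene shows a C2-C10 bond order of 1.51. On the side of the aryl group, the ring has an N8-C7 bond order of 1.21 and a C7-N9 bond order of 1.25. On the side of the methyl group, the ring has a C1-N3 bond order of 1.22 and a C1-N6 bond order of 1.25. The nitrogen-nitrogen bonds of the ring show an N3-N8 bond order of 1.56 and an N9-N6 bond order of 1.51.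

For the lengths, the reference is the product, which has C7-C2 at 1.56 Å at the product end and C1-C10 measuring 1.55 Å in the path's last minimum. The optimised saddle point has a C7-C2 length of 2.20 Å. The forecast of 2.28 Å for C7-C2 lay 0.08 Å too long. At the methyl-bearing carbon, the same structure has C1-C10 of length 2.14 Å at the saddle. The forecast of 2.20 Å for C1-C10 was 0.06 Å too long.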